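I start with the ring as drawn, `C[C:3]1=[N:2][C:1](C)=[C:8](C)C1`. It has five members. C3 carries a methyl group and is doubly bonded to N2. N2 is singly bonded to C1. C1 carries a methyl group and is doubly bonded to C8. C8 also carries a methyl group. One methylene carbon links C8 and C3.

Now the product, `C[C:3]12C[C:8]1(C)[C:1](C)=[N:2]2`. C3 and C8 are joined here. C3-C8 forms. With the methylene carbon between them, a three-membered ring closes, fused to a four-membered ring made of C3, C8, C1 and N2. The double bonds move as well. C1-C8 drops to a single bond. C1-N2 rises to a double bond. C3-N2 drops to a single bond. One new bond, then, and three changes of order, with every methyl group staying where it is.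

What does it cost to reach the saddle point? And what does that cost come to when I keep the optimised structures and change only the level? I need a convention for the energies before I go on: what follows is electronic energy at B3LYP-D3(BJ)/def2-SVP in the gas phase wherever nothing else is named, with each barrier counted from the minimum at the reactant end of the path.

I take the geometry's own level and read off a barrier in electronic energy above the minimum at the reactant end of the path at B3LYP-D3(BJ)/def2-SVP in the gas phase that comes to 71.9 kcal/mol. For the two ends of the path I get a reaction energy of 46.3 kcal/mol in electronic energy between the minima at the two ends of the path at B3LYP-D3(BJ)/def2-SVP in the gas phase.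

Next level, single points on those structures. I find a barrier in electronic energy above the minimum at the reactant end of the path at M06-2X/def2-TZVP//B3LYP-D3(BJ)/def2-SVP in the gas phase that comes to 69.3 kcal/mol. As a shift, going from B3LYP-D3(BJ)/def2-SVP to M06-2X/def2-TZVP//B3LYP-D3(BJ)/def2-SVP, in electronic energy in the gas phase, lowers the barrier, counted from the minimum at the reactant end of the path, by 2.6 kcal/mol. The two ends are separated by a reaction energy of 42.3 kcal/mol in electronic energy between the minima at the two ends of the path at M06-2X/def2-TZVP//B3LYP-D3(BJ)/def2-SVP in the gas phase.

Third level, same procedure. The climb comes out as a barrier in electronic energy above the minimum at the reactant end of the path at ωB97M-V/def2-TZVP//B3LYP-D3(BJ)/def2-SVP in the gas phase that comes to 69.4 kcal/mol. Between the minima the calculation finds a reaction energy of 42.9 kcal/mol in electronic energy between the minima at the two ends of the path at ωB97M-V/def2-TZVP//B3LYP-D3(BJ)/def2-SVP in the gas phase. Against the starting level, going from B3LYP-D3(BJ)/def2-SVP to ωB97M-V/def2-TZVP//B3LYP-D3(BJ)/def2-SVP, in electronic energy in the gas phase, lowers the barrier, counted from the minimum at the reactant end of the path, by 2.5 kcal/mol.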